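I have one drawing to read: `CC(C)(C)[C:6]#[N+:3][CH2-:1].Br[C:9]#[CH:5]>>CC(C)(C)[C:6]1=[N:3][CH2:1][CH:5]=[C:9]1Br`. The forecaster thought of C1 as the carbon that would carry the bulk of the negative charge. The step drawn here, read from left to right, is a 1,3-dipolar cycloaddition of a nitrile ylide to an alkyne. Partner A is `[CH2-:1][N+:3]#[C:6]C(C)(C)C`, which bears C1, N3 and C6, and partner B is `[CH:5]#[C:9]Br`, which bears C5 and C9.

I stay with the drawing for a moment. C1 is the methylene carbon and bears a formal negative charge. N3 bears the formal positive charge. C6 carries the tert-butyl group. In partner B, a triple bond joins C5 to C9. C5 carries a hydrogen and C9 carries the bromine. Two bonds form: C1-C5 and C6-C9. C9-C5 is a triple bond on the left and a double bond on the right, and so is N3-C6. The product holds a five-membered ring, with the tert-butyl group on the imine carbon and the bromine on the ring alkene. That much I can commit to from the structures alone.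

Now I follow the forecaster from the drawing to its guesses. I begin with the barrier. The forecaster reasoned that a linear partner A would pay little for bending. It reasoned that the occupied frontier orbital of partner A would sit high, so the barrier should be low.

Then come the two lengths. The forecaster expected the two forming bonds to differ clearly. It reasoned that the bromine would polarize the triple bond and leave C5 as the more accessible end. It expected the nucleophilic C1 to attack there, so C1-C5 should lead and be the shorter bond. It expected C6-C9 to lag and be the longer bond because that contact would be electronically less favourable.

Last comes the look of the transition state. The forecaster expected a strongly exergonic step. It reasoned that the transition state would then resemble the reactants. It concluded that the transition state would be early.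

That is the forecast, and I put it aside. I need a fixed scale before I can talk about any height. Here the level is ωB97M-V/def2-TZVP//B3LYP-D3(BJ)/def2-SVP in the gas phase, energies are told in free energy (harmonic, 1 atm) and a barrier is measured from the complex of the two partners, save where something else is named.

I start with the frontier orbitals of the two partners. The gap from the HOMO of partner B to the LUMO of partner A at B3LYP-D3(BJ)/def2-SVP, 7.3 eV, is larger than the gap from the HOMO of partner A to the LUMO of partner B at B3LYP-D3(BJ)/def2-SVP, 5.3 eV.

Next I look at the ends of the path. Between them the calculation has a reaction energy that comes to -88.1 kcal/mol in free energy (harmonic, 1 atm) between the minima at the two ends of the path at ωB97M-V/def2-TZVP//B3LYP-D3(BJ)/def2-SVP in the gas phase.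

Then I look for the saddle point between those ends. The structure there has a single imaginary frequency of 287i cm-1. The path runs in one stage.

How high is that saddle point? I compare the functionals. The barrier in free energy (harmonic, 1 atm) above the complex of the two partners in the gas phase, always with the saddle point and the minima on both sides as optimised at B3LYP-D3(BJ)/def2-SVP, comes to 10.8 kcal/mol at B3LYP-D3(BJ)/def2-SVP, 10.1 kcal/mol at B3LYP-D3(BJ)/6-31G(d), 11.3 kcal/mol at B3LYP-D3(BJ)/def2-TZVP, 10.5 kcal/mol at PBE0-D3(BJ)/def2-TZVP and 12.8 kcal/mol at ωB97M-V/def2-TZVP. The blind forecast of 11.0 kcal/mol for the barrier in free energy (harmonic, 1 atm) above the complex of the two partners at ωB97M-V/def2-TZVP//B3LYP-D3(BJ)/def2-SVP in the gas phase proved 1.8 kcal/mol too low, which counts as a hit.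

What does the climb consist of? I split the saddle point into its two partners. The electronic distortion energy of partner B at B3LYP-D3(BJ)/def2-SVP in the gas phase, 7.8 kcal/mol, is larger than that of partner A, 6.6 kcal/mol. Against that distortion stands an electronic interaction energy of -11.6 kcal/mol between the two distorted partners at the transition state at B3LYP-D3(BJ)/def2-SVP in the gas phase.

Now I turn to the geometry of the saddle point. The optimised structure has a C6-C9 distance of 2.48 Å at the transition state. The forecast of 2.65 Å for C6-C9 proved 0.17 Å too long. The second forming bond comes in at a C1-C5 distance of 2.63 Å. The forecast of 2.25 Å for C1-C5 proved 0.38 Å too short. I set the two side by side. C6-C9 at the transition state, 2.48 Å, is shorter than C1-C5, 2.63 Å. For scale I take the other end of the path, which has a C6-C9 distance of 1.50 Å at the product end of the path and a C1-C5 distance of 1.50 Å.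

Back to the imaginary mode, which tells me how the atoms move at the top. Of the stretching of the two forming bonds in the imaginary mode, C6-C9 makes up 41%.

I go from distances to electrons. The bond orders are of Wiberg's kind, in the IAO basis, at B3LYP-D3(BJ)/def2-SVP. At the saddle point the calculation has a C6-C9 bond order of 0.19 at the transition state and a C1-C5 bond order of 0.17. The drawn triple bond of partner B is there too, with a C9-C5 bond order of 2.67. I put the two forming bonds on one scale. On average the two forming bonds stand at 17% of their change in bond order. C6-C9 and C1-C5 are about equally far along at the transition state. One number remains for the pair, a synchronicity of 0.97 at the transition state. The blind forecast that the transition state would be early holds: the transition state is early.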